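The bonds that have to be made and broken are read from the drawn reaction, `[Cl:8][C:7][Cl:3].CC(C)(C)C[C:4]#[CH:2]>>CC(C)(C)C[C:4]1=[CH:2][C@@:7]1([Cl:8])[Cl:3]`. The step drawn here, read from left to right, is an addition of a singlet carbene to an alkyne (a cyclopropene forms). Two bonds have to be made, C7-C2 and C7-C4, and each of them ends at C7. No bond breaks in the drawing. C2-C4, the triple bond of the alkyne, drops to a double bond. The carbene, `[Cl:8][C:7][Cl:3]`, is dichlorocarbene: one carbon, C7, carrying the two chlorine atoms Cl8 and Cl3, with no formal charge on any atom. The alkyne, `[CH:2]#[C:4]CC(C)(C)C`, is a terminal one: C2 carries a hydrogen, and C4 carries a neopentyl group, in which a methylene carbon links C4 to a tert-butyl group. The product side holds a single molecule, `CC(C)(C)C[C:4]1=[CH:2][C:7]1([Cl:8])[Cl:3]`, which contains every atom of the two reactants. This molecule contains a three-membered ring with one double bond in the ring. C2, C4 and C7 are the ring atoms: C2 and C4 are the two alkene carbons, and C7 is the saturated ring carbon, where both chlorine atoms stand. In this class two molecules become one; both reaction energies are taken between the separate, relaxed molecules of the two sides, the reactant side's energy being taken off the product side's; geometries, harmonic frequencies and energies are all computed at B3LYP-D3(BJ)/def2-SVP in the gas phase; 298.15 K, every species an ideal gas at 1 atm. A correction of +16.1 kcal/mol leads from this step's reaction energy of -74.0 kcal/mol in electronic energy to -57.9 kcal/mol in free energy. Two molecules end as one, so free motion has turned into vibration: the entropy term alone comes to +13.0 kcal/mol; the rest of the correction, +3.1 kcal/mol, is zero-point energy and thermal enthalpy. Whatever the class, over 22,021 computed steps in which two molecules become one, the largest with 28 non-hydrogen atoms, the correction has a median of +18.1 kcal/mol, and four in five lie between +16.1 kcal/mol and +19.7 kcal/mol; so a step of no known class is estimated by its electronic reaction energy plus 18.1 kcal/mol, with 2.0 kcal/mol as the margin. That count is mostly of cycloadditions, though, and a whole class of any kind can lie outside its margin, often at about 15 kcal/mol. Narrowed to this class (239 counted steps) the median correction is +16.0 kcal/mol and four in five fall between +15.2 kcal/mol and +16.9 kcal/mol; this step lies inside that range. With the class known, add 16.0 kcal/mol to a further step's electronic reaction energy to get the one in free energy, with a margin of 0.9 kcal/mol, as far as that range reaches from the median; the margins told here describe the correction's spread, not the reaction energy's accuracy. For this step the coarser estimate is -55.9 kcal/mol, the computed value -57.9 kcal/mol: 2.0 kcal/mol away, inside the coarser rule's margin of 2.0 kcal/mol. By the class's median, -74.0 kcal/mol plus 16.0 kcal/mol, the estimate for this step is -58.0 kcal/mol: a gap of 0.1 kcal/mol to the computed -57.9 kcal/mol, inside the class's margin of 0.9 kcal/mol; on this step the class's rule is the closer of the two. B3LYP-D3(BJ)/def2-SVP puts this step's electronic reaction energy too low: on the same geometries ωB97M-V/def2-TZVP gives -67.5 kcal/mol.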